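What changes in this molecule when its two ends meet, and what number belongs to that step?

Start with the drawing, `C[C:5]#[N+:2][N-:6][C:9](c1ccccc1Cl)=[O:7]>>C[c:5]1[n:2][n:6][c:9](-c2ccccc2Cl)[o:7]1`, and with the groups at the reacting atoms. A methyl group sits on C5, and a chlorophenyl ring sits on C9, with its chlorine on the ring carbon next to the point of attachment.

The step drawn here, read from left to right, is a ring closure of an N-acyl nitrile imine to a 1,3,4-oxadiazole.

On the left stands an open chain of five atoms: C5, N2, N6, C9 and O7. C5 carries a triple bond to N2, and N2 bears a formal positive charge. N6 bears a formal negative charge and is joined to C9 by a single bond. C9 carries a double bond to O7, which makes a carbonyl group. The two reacting ends of the chain are C5 and O7.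

On the right stands a neutral five-membered ring with two adjacent nitrogens and one oxygen. The one new bond is C5-O7, and it closes the ring. No bond is gone on the product side. With the ring written in alternating single and double bonds, C9-O7 drops to a single bond, N6-C9 rises to a double bond, and C5-N2 drops to a double bond. Both formal charges are gone.

Each reaction energy is the difference between the reactant and the product, each at its lowest located minimum: what the product side has, less what the reactant side has; a single level serves throughout, B3LYP-D3(BJ)/def2-SVP in the gas phase, for geometries and harmonic frequencies too; throughout this class one molecule becomes another. The correction of this step is +1.9 kcal/mol: its reaction energy is -33.6 kcal/mol in electronic energy and -31.7 kcal/mol with zero-point energy. Zero-point energy is what vibrations hold even at absolute zero; the number of molecules stays the same, so no free motion is traded for vibration: the correction comes from vibrations that have grown stiffer or softer. Taking every class together, over 14,077 computed steps in which one molecule becomes another, none larger than 26 non-hydrogen atoms, 0.0 kcal/mol is the median correction, and from -0.9 kcal/mol to +1.8 kcal/mol lie four in five; a step of an unknown class can go by its electronic reaction energy alone, give or take 1.8 kcal/mol. Among 134 counted steps of this class the median correction is +1.6 kcal/mol; +1.5 kcal/mol to +1.9 kcal/mol holds four in five; this step lies at the upper end of that range. Knowing the class sharpens the estimate: add 1.6 kcal/mol to the electronic reaction energy of a further step to reach the one with zero-point energy, margin 0.3 kcal/mol (how far that range reaches from its median); the margins told here describe the correction's spread, not the reaction energy's accuracy. Here the rule by the count of molecules leaves -33.6 kcal/mol as it stands, and the calculation gives -31.7 kcal/mol: a gap of 1.9 kcal/mol, outside that rule's margin of 1.8 kcal/mol. With the class known, -33.6 kcal/mol plus 1.6 kcal/mol comes to -32.0 kcal/mol, which leaves 0.3 kcal/mol to the computed -31.7 kcal/mol, inside the class's margin of 0.3 kcal/mol; the nearer estimate is the class's. This step's electronic reaction energy is better taken from ωB97M-V/def2-TZVP, which on the same geometries gives -41.6 kcal/mol.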